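Bonds to account for in `COC[C@@]1(C)C[C@@H:6]2[N:7]=[N:1][C@@:3]1(C)[N:9]=[N:2]2>>COC[C@@]1(C)C[CH:6]=[N:7][N:1]=[C:3]1C.[N:2]#[N:9]`: C3-N9 and N2-C6 break, and no new connection between atoms is made. On the left stands one molecule, `COC[C@@]1(C)C[C@H]2N=N[C@]1(C)N=N2`; on the right stand two, the monocycle `COC[C@@]1(C)CC=NN=C1C` and `N#N`.

The step drawn here, read from left to right, is a retro-Diels-Alder loss of dinitrogen from the bicyclic adduct of an azine and an alkene.

Now the account, for my own later use. Start with the left side and read it off the labels. C3 and C6 are the two bridgeheads, and three bridges of two atoms each run between them. One bridge is N1 and N7, joined by a double bond, with N1 on C3 and N7 on C6. The second bridge is N9 and N2, also joined by a double bond, with N9 on C3 and N2 on C6. The third bridge is all carbon: a quaternary carbon on C3 and a methylene group on C6, bonded to each other. Any two bridges close a six-membered ring with the bridgeheads, which makes three such rings. The molecule is neutral, with no formal charges anywhere.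

Next, what sits on and beside the reacting atoms. C3 bears a methyl group and no hydrogen. C6 bears one hydrogen. The neighbour of C3 in the carbon bridge, the quaternary carbon, bears a methyl group and a methoxymethyl group. The neighbour of C6 in that bridge is the plain methylene group.

Bookkeeping for the right side. With C3-N9 and N2-C6 lost, the pair N9 and N2 has no link to the rest of the molecule, and N9-N2 rises to a triple bond. That pair leaves as dinitrogen. C3-N1 rises to a double bond. C6-N7 rises to a double bond. N7-N1 drops to a single bond. What remains is a six-membered ring of C3, N1, N7, C6, the methylene group and the quaternary carbon, with two carbon-nitrogen double bonds joined through N7-N1. C3 keeps its methyl group and C6 its hydrogen, and the quaternary carbon keeps both of its groups.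

Counted from the minimum at the reactant end of the path, the energies are electronic, at B3LYP-D3(BJ)/def2-SVP in the gas phase; how far a bond has come is measured by the share made of its change in Wiberg bond order from end to end of the path.

This step's barrier is 10.0 kcal/mol and its reaction energy -35.0 kcal/mol.

At the saddle point C3-N9 measures 1.84 Å (bond order 0.54) and N2-C6 measures 1.80 Å (bond order 0.58).

43%: so far, on the mean, the two breaking bonds have come at the saddle point; over 376 steps of the class, computed alike, the median is 39%, and the middle eight tenths run from 36% to 42%: this step lies at the upper edge of that span, within a point of its end.

Halved at the median of their reaction energies, -35.3 kcal/mol, these steps show a median of 38% at the saddle points of the more downhill half and of 39% in the other half: within a point of each other: in this class the two halves do not part; this step is of the less downhill half.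

Over 167 classes computed alike the classes' saddle points lie at a median of 26% in the most downhill third of the classes, by their median reaction energies (-107.9 kcal/mol to -35.0 kcal/mol), of 39% in the middle third and of 51% in the third at the uphill end (-7.8 kcal/mol to +38.4 kcal/mol); this step's class, at -35.3 kcal/mol, stands in the first third; for related steps textbooks know this direction, the more downhill the earlier the saddle point, as the Hammond postulate.

Within 3 points of the median of this step's class: there lie eight of ten or more of its steps, and so much a next step of the class has to allow for.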